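The bonds to make and break come straight off the drawing: `C/[CH:8]=[CH:5]/[CH:4]=[CH:2]/Cl.COCC[CH:3]=[O:7]>>COCC[C@@H:3]1[C@@H:2](Cl)[CH:4]=[CH:5][C@@H:8](C)[O:7]1`. Two new bonds form, C2-C3 and C8-O7. C3-O7 drops to a single bond, as do C2-C4 and C5-C8, while C4-C5 rises to a double bond. The chlorine stays on C2, the methyl group stays on C8 and the methoxyethyl chain stays on C3. The step drawn here, read from left to right, is a hetero-Diels-Alder reaction of a diene with a heterodienophile. The calculation has an exo transition state, with the reacting atoms in a ring of six atoms.

Before I plan anything around this step, I want a height for it. How high is the climb from the two separated molecules to the saddle point? How much does that height move when the method used for the energy changes? And what does a solvent model do to it?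

I read the energies below in the setting, unless another is named: electronic energy, ωB97M-V/def2-TZVP//B3LYP-D3(BJ)/def2-SVP, the gas phase, with a barrier measured from the separated molecules. For this pair of molecules the calculation gives a barrier of 22.0 kcal/mol above the separated molecules, in electronic energy at ωB97M-V/def2-TZVP//B3LYP-D3(BJ)/def2-SVP in the gas phase.

That figure comes from one choice of method, and I want to see the others beside it. Keeping the structures of the saddle point and of the minima on both sides as B3LYP-D3(BJ)/def2-SVP gave them, the barrier in electronic energy above the separated molecules in the gas phase is 14.5 kcal/mol at B3LYP-D3(BJ)/def2-SVP, 15.1 kcal/mol at B3LYP-D3(BJ)/6-31G(d), 17.9 kcal/mol at M06-2X/6-31G(d), 21.8 kcal/mol at ωB97X-D/6-311+G(d,p) and 22.0 kcal/mol at ωB97M-V/def2-TZVP.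

Each of these can also be set against the method that made the geometries, one comparison at a time. From B3LYP-D3(BJ)/def2-SVP to B3LYP-D3(BJ)/6-31G(d)//B3LYP-D3(BJ)/def2-SVP the barrier, counted from the separated molecules, moves by 0.6 kcal/mol: the two values count as about the same; both barriers are in electronic energy in the gas phase. Next in line, from B3LYP-D3(BJ)/def2-SVP to M06-2X/6-31G(d)//B3LYP-D3(BJ)/def2-SVP the barrier, counted from the separated molecules, rises by 3.4 kcal/mol; both barriers are in electronic energy in the gas phase. The third comparison is this: from B3LYP-D3(BJ)/def2-SVP to ωB97X-D/6-311+G(d,p)//B3LYP-D3(BJ)/def2-SVP the barrier, counted from the separated molecules, rises by 7.3 kcal/mol; both barriers are in electronic energy in the gas phase.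

What happens to the barrier once a solvent model surrounds the molecules? Two solvents come into it, each with two continuum models. With the first solvent, Going from the gas phase to a conductor-like polarizable continuum model of acetonitrile at B3LYP-D3(BJ)/def2-SVP, in electronic energy, raises the barrier, counted from the separated molecules, by 2.7 kcal/mol. With the other model of that same solvent, going from the gas phase to the SMD (solvation model based on density) continuum model of acetonitrile at B3LYP-D3(BJ)/def2-SVP, in electronic energy, raises the barrier, counted from the separated molecules, by 3.0 kcal/mol. Turning to the second solvent, going from the gas phase to a conductor-like polarizable continuum model of toluene at B3LYP-D3(BJ)/def2-SVP, in electronic energy, raises the barrier, counted from the separated molecules, by 1.5 kcal/mol. Its other model completes the set: going from the gas phase to the SMD (solvation model based on density) continuum model of toluene at B3LYP-D3(BJ)/def2-SVP, in electronic energy, raises the barrier, counted from the separated molecules, by 2.2 kcal/mol.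

The end of the path is the six-membered ring `COCC[C@H:3]1[O:7][C@H:8](C)[CH:5]=[CH:4][C@@H:2]1Cl`, with O7 joined to both C3 and C8. How much energy does closing that ring give back?

The step brings a reaction energy that comes to -26.2 kcal/mol between the minima at the two ends of the path, in electronic energy at ωB97M-V/def2-TZVP//B3LYP-D3(BJ)/def2-SVP in the gas phase. The path also shows a reaction energy that comes to -22.5 kcal/mol between the minima at the two ends of the path, in electronic energy at B3LYP-D3(BJ)/def2-SVP in the gas phase.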